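The question is how high the barrier is for the step drawn here, and how long its two forming bonds are at the transition state: `O=C(COc1ccc(Cl)cc1)N[C@H]1[C@H]2SCC(C)=C(C(=O)OC[C:6]#[CH:9])N2C1=O.c1(ccc(cc1)C[N:8]=[N+:7]=[N-:5])F>>O(C[c:6]1[n:8](Cc2ccc(F)cc2)[n:7][n:5][cH:9]1)C(C1N2[C@H](SCC=1C)[C@@H](C2=O)NC(COc1ccc(cc1)Cl)=O)=O`.

In the substrate, C9 is the terminal alkyne carbon with its hydrogen, and C6 is the alkyne carbon bonded to a methylene group. That methylene group carries the oxygen of an ester. The ester is attached to a six-membered ring containing sulfur, and this ring is fused to a four-membered ring with a carbonyl group. In the fluorobenzyl azide, N8 is bonded to the benzylic methylene group, N7 is the middle nitrogen with a formal positive charge, and N5 is the end nitrogen with a formal negative charge. C9-N5 and C6-N8 form. The product carries a five-membered triazole ring. Read left to right, the step is a cycloaddition of an azide to a terminal alkyne that gives the 1,5-triazole.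

The forecaster saw the structures, the bonds that change, the method and the questions, but no number. The forecaster reasoned that the ester group would withdraw electrons only inductively from C6. It judged the alkyne to be weakly activated. It thought the fluorobenzyl group would leave the azide close to a simple alkyl azide. The barrier should then resemble that of an unactivated azide and alkyne pair, set mainly by the cost of bending both partners. The forecaster argued that the large substrate would hold the azide through weak contacts. It reasoned that part of this hold would be lost at the saddle point and that the barrier would go up. It also expected a slight further cost from contact between the methylene group on C6 and the benzyl group. For the lengths, the forecaster expected C9 to approach N5 closely, with no substituent on either atom. It expected the substituents on C6 and N8 to hold that pair farther apart.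

The source of geometries and energies is OrbMol v2 (a neural network potential). The potential mimics ωB97M-V with def2-TZVPD. A small network taught on similar steps at the potential's target DFT level corrected both geometries and energies. Energies are gas-phase electronic energy, measured from the complex of both partners.

For this step the calculation returns a barrier that comes to 23.6 kcal/mol. The blind guess of 24.0 kcal/mol for the barrier proved 0.4 kcal/mol too high. The step as a whole comes with a -70.8 kcal/mol reaction energy, between the minima at either end. The start is one located arrangement of the partners, in one conformer, which need not be the lowest.

Now the bonds. GFN2-xTB gave both the charges and the Wiberg bond orders. The saddle point has C9-N5 with a bond order of 0.31 at the transition state and C6-N8 with a bond order of 0.24. Within the two partners, the computed structure has C9-C6 with a bond order of 2.57, N8-N7 with a bond order of 1.49 and N7-N5 with a bond order of 2.03. In the product the two ring bonds stand as C9-N5 at 1.35 Å at the product end and C6-N8 at 1.36 Å at the path's product end.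

The lengths asked about remain. The bond to the terminal carbon comes in with C9-N5 measuring 2.06 Å at the saddle. The guess of 2.08 Å for C9-N5 ended up 0.02 Å too long. The bond to the substituted carbon stands as C6-N8 at 2.17 Å at the saddle. The forecast of 2.24 Å for C6-N8 lay 0.07 Å too long.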